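In `N[C:1](=[O:5])[N:2](O)[C:4](=O)O>>N/[C:1]([O:5][C:4](=O)O)=[N:2]\O`, N2 carries a hydroxyl group and stands between two carbonyl carbons: C1, which also bears an amino group, and C4, which also bears a hydroxyl group. Sorted by what happens to the bonds, this step stands with steps that start from one molecule, from two public data sets, recomputed at one level, in which likewise a carbon-oxygen bond forms, a carbon-nitrogen bond breaks, a carbon-nitrogen single bond becomes a double bond and a carbon-oxygen double bond becomes a single bond. In the steps of one class the same bonds change and the same ones share an atom; the members have at most 10 non-hydrogen atoms. The reactant is a urea whose nitrogen N2 also holds a carboxyl group, centred on C4. O5 is the carbonyl oxygen on C1, and three bonds separate it from C4, along the path through C1 and N2. In the reactant C1 has three neighbours, the amino nitrogen, N2 and O5, while C4 has N2 and two oxygens, neither of them O5. The step transfers the carboxyl group from N2 to O5. C4-O5 forms and N2-C4 breaks in the same step. N2-C1 rises to a double bond, and C1-O5 drops to a single bond. At the saddle point C1, N2, C4 and O5 form a ring of four atoms. The product is a monoester of carbonic acid: O5 now bridges C1 and C4, and N2, with its hydroxyl group, is bound to C1 alone. Measured from the minimum at the reactant end of the path, the two barriers share one level, B3LYP-D3(BJ)/def2-SVP in the gas phase, which also gave geometries and harmonic frequencies; in this class one molecule passes through the saddle point. No vibration is ever at rest; what all of them keep at absolute zero is the zero-point energy, and its change enters the barrier. A correction of -1.3 kcal/mol leads from this step's barrier of 43.4 kcal/mol in electronic energy to 42.1 kcal/mol with zero-point energy. Over 111 counted steps of the class: a median correction of -2.5 kcal/mol, -2.8 kcal/mol to -1.6 kcal/mol for four in five; this step's correction lies over that range. On a further step of the class take 2.5 kcal/mol off the electronic barrier and keep a margin of 0.9 kcal/mol: that held in at least four of five counted steps. Tried on this step: 43.4 kcal/mol with 2.5 kcal/mol taken off comes to 40.9 kcal/mol; the calculation gives 42.1 kcal/mol: 1.2 kcal/mol off, outside the margin.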